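`CC(C)(C)c1cccc([CH:8]=[O+:7][BH3-:3])c1`

C8 is a carbonyl carbon carrying one hydrogen and a phenyl ring, and that ring has a tert-butyl group meta to C8. Across O7 stands B3, a boron with three hydrogens, one of them named H3. The step as drawn: `CC(C)(C)c1cccc([CH:8]=[O+:7][BH3-:3])c1>>CC(C)(C)c1cccc([CH2:8][O:7][BH2:3])c1`. The step drawn here, read from left to right, is a hydride shift from boron to carbon in the Lewis adduct of a borane and a carbonyl compound. Left of the arrow stands the adduct as one molecule, with a formal plus charge on O7, a formal minus charge on B3, and C8-O7 drawn as a double bond. Right of the arrow stands one neutral molecule, an alkoxyborane, with a benzyl oxygen O7 bound to B3 and no formal charge on any atom. The new bond is H3-C8, and the bond that is lost is B3-H3. C8-O7 drops to a single bond. B3 and C8 are both bonded to O7, which places them two bonds apart. B3 has four bonds as drawn on the left and three on the right, two of these three going to hydrogens. C8 ends up as a methylene carbon, with the former H3 as one of its two hydrogens. Throughout this class one molecule becomes another; a single level serves throughout, B3LYP-D3(BJ)/def2-SVP in the gas phase, for geometries and harmonic frequencies too; for both reaction energies the reactant side's energy is taken off the product side's: a difference between the reactant and the product, each at its lowest located minimum. This step has an electronic reaction energy of -29.7 kcal/mol; with zero-point energy it stands at -27.6 kcal/mol: a correction of +2.1 kcal/mol. With the count of molecules unchanged no vibration is won from free motion or lost to it; each vibration holds zero-point energy even at absolute zero, and the correction comes from how stiff the vibrations are on either side. Whatever the class, over 14,077 computed steps in which one molecule becomes another, the largest with 26 non-hydrogen atoms, the corrections centre on a median of 0.0 kcal/mol, with four in five between -0.9 kcal/mol and +1.8 kcal/mol; without a class to go by, the estimate is the electronic reaction energy itself, give or take 1.8 kcal/mol. +2.6 kcal/mol is the median correction of 253 counted steps of this one class; four in five of them lie from +2.1 kcal/mol to +2.8 kcal/mol; this step's own correction lies at the lower end of that range. With the class known, add 2.6 kcal/mol to a further step's electronic reaction energy to get the one with zero-point energy, with a margin of 0.5 kcal/mol, that range's farthest reach from its median; a margin here is on the correction alone, not on the reaction energy's own accuracy. This step by the coarser rule: -29.7 kcal/mol unchanged, against -27.6 kcal/mol from the calculation, a gap of 2.1 kcal/mol, outside that rule's margin of 1.8 kcal/mol. The class's rule, worked likewise: -29.7 kcal/mol plus 2.6 kcal/mol gives -27.1 kcal/mol, 0.5 kcal/mol from the computed -27.6 kcal/mol, inside the class's margin of 0.5 kcal/mol; of the two the class's rule lands nearer.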